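`COC[CH2:9][S:4][S@:2](C)=[O:3]`

Let me read the drawing first. C9 carries the methoxymethyl group, H9 and S4. S4 is joined to S2. S2 carries a methyl group and O3. The reaction as drawn is `COC[CH2:9][S:4][S@:2](C)=[O:3]>>COC[CH:9]=[S:4].C[S:2][OH:3]`.

As drawn, from left to right, this step is a syn elimination of a thiosulfinate over five centres, giving a thiocarbonyl compound and a sulfenic acid.

I go through the bonds. H9-O3 forms. H9-C9 breaks. S4-S2 breaks. C9-S4 rises to a double bond. S2-O3 drops to a single bond. The transition state holds a ring of five atoms: C9, S4, S2, O3 and H9.

How high should this climb be? The forecaster reasoned that a weak sulfur-sulfur bond breaking in place of a carbon-sulfur bond would lower the barrier against a sulfoxide elimination. It judged that the methoxymethyl group would neither help nor hurt much. It assumed that the methyl group on S2 would stay a spectator.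

And where should the step end? The forecaster argued that the new oxygen-hydrogen bond would be strong. It reasoned that the thiocarbonyl pi bond would be poor. It concluded that the trade would leave the step uphill in electronic energy, with two fragments forming from one.

Now I fix my terms. Unless something else is named, an energy here is an electronic energy at ωB97M-V/def2-TZVP on geometries from B3LYP-D3(BJ)/def2-SVP in the gas phase and a barrier is counted from the reactant at its lowest located minimum.

The climb comes out as a barrier of 29.1 kcal/mol at ωB97M-V/def2-TZVP//B3LYP-D3(BJ)/def2-SVP in the gas phase, in electronic energy, above the reactant at its lowest located minimum.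

The blind forecast of 28.0 kcal/mol for the barrier in electronic energy above the reactant at its lowest located minimum at ωB97M-V/def2-TZVP//B3LYP-D3(BJ)/def2-SVP in the gas phase proved 1.1 kcal/mol too low, which counts as a hit.

I move on to other kinds of energy. Zero-point energy is the vibrational energy that a molecule keeps even at absolute zero. With that term in, I write down a barrier of 25.0 kcal/mol at ωB97M-V/def2-TZVP//B3LYP-D3(BJ)/def2-SVP in the gas phase, in electronic energy with zero-point energy, above the reactant at its lowest located minimum. One kind further on stands a barrier of 25.1 kcal/mol at ωB97M-V/def2-TZVP//B3LYP-D3(BJ)/def2-SVP in the gas phase, in enthalpy, above the reactant at its lowest located minimum. Then I reach a barrier of 24.4 kcal/mol at ωB97M-V/def2-TZVP//B3LYP-D3(BJ)/def2-SVP in the gas phase, in free energy (harmonic, 1 atm), above the reactant at its lowest located minimum. With the low modes handled apart, I note a barrier of 24.7 kcal/mol at ωB97M-V/def2-TZVP//B3LYP-D3(BJ)/def2-SVP in the gas phase, in free energy (low modes after Grimme, 1 atm), above the reactant at its lowest located minimum. The standard state comes next. I set down a barrier of 24.4 kcal/mol at ωB97M-V/def2-TZVP//B3LYP-D3(BJ)/def2-SVP in the gas phase, in free energy (harmonic, 1 M), above the reactant at its lowest located minimum. Beside it goes a barrier of 24.7 kcal/mol at ωB97M-V/def2-TZVP//B3LYP-D3(BJ)/def2-SVP in the gas phase, in free energy (low modes after Grimme, 1 M), above the reactant at its lowest located minimum.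

Now I keep the structures and change the method. Keeping the structures of the saddle point and of the minima on both sides as B3LYP-D3(BJ)/def2-SVP gave them, the barrier in electronic energy above the reactant at its lowest located minimum in the gas phase is 19.8 kcal/mol at B3LYP-D3(BJ)/def2-SVP, 22.2 kcal/mol at B3LYP/6-31G(d), 22.6 kcal/mol at M06-2X/6-311+G(d,p), 25.0 kcal/mol at ωB97X-D/6-311+G(d,p) and 29.1 kcal/mol at ωB97M-V/def2-TZVP. I take the shifts one at a time. First, going from B3LYP-D3(BJ)/def2-SVP to B3LYP/6-31G(d)//B3LYP-D3(BJ)/def2-SVP, in electronic energy in the gas phase, raises the barrier, counted from the reactant at its lowest located minimum, by 2.4 kcal/mol. Second, going from B3LYP-D3(BJ)/def2-SVP to M06-2X/6-311+G(d,p)//B3LYP-D3(BJ)/def2-SVP, in electronic energy in the gas phase, raises the barrier, counted from the reactant at its lowest located minimum, by 2.8 kcal/mol. Third, going from B3LYP-D3(BJ)/def2-SVP to ωB97X-D/6-311+G(d,p)//B3LYP-D3(BJ)/def2-SVP, in electronic energy in the gas phase, raises the barrier, counted from the reactant at its lowest located minimum, by 5.2 kcal/mol.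

Solvent comes last. At B3LYP-D3(BJ)/def2-SVP, in electronic energy, a conductor-like polarizable continuum model of acetonitrile in place of the gas phase moves the barrier, counted from the reactant at its lowest located minimum, by 0.1 kcal/mol: the two values count as about the same. At B3LYP-D3(BJ)/def2-SVP, in electronic energy, the SMD (solvation model based on density) continuum model of acetonitrile in place of the gas phase moves the barrier, counted from the reactant at its lowest located minimum, by 0.3 kcal/mol: the two values count as about the same. Two more shifts remain. At B3LYP-D3(BJ)/def2-SVP, in electronic energy, a conductor-like polarizable continuum model of toluene in place of the gas phase moves the barrier, counted from the reactant at its lowest located minimum, by 0.0 kcal/mol: the two values count as about the same. At B3LYP-D3(BJ)/def2-SVP, in electronic energy, the SMD (solvation model based on density) continuum model of toluene in place of the gas phase moves the barrier, counted from the reactant at its lowest located minimum, by 0.5 kcal/mol: the two values count as about the same.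

That leaves the far side of the saddle point. The path ends at a reaction energy of 8.7 kcal/mol at B3LYP-D3(BJ)/def2-SVP in the gas phase, in electronic energy, between the minima at the two ends of the path. The calculation also finds a reaction energy of 17.6 kcal/mol at ωB97M-V/def2-TZVP//B3LYP-D3(BJ)/def2-SVP in the gas phase, in electronic energy, between the minima at the two ends of the path. I write down a reaction energy of 24.1 kcal/mol at ωB97M-V/def2-TZVP//B3LYP-D3(BJ)/def2-SVP in the gas phase, in electronic energy, between the separate, relaxed molecules of the two sides.

The blind forecast of 12.0 kcal/mol for the reaction energy in electronic energy between the separate, relaxed molecules of the two sides at ωB97M-V/def2-TZVP//B3LYP-D3(BJ)/def2-SVP in the gas phase proved 12.1 kcal/mol too low.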